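We start with a phenol ring and a benzene ring, and a pair of pyrrolidine rings hangs from the phenol through methylene links, flanking its hydroxyl group: `c1cc[cH:5][c:1]([C:2]([N:3]([c:4]2cc(CN3CCCC3)c(O)c(CN3CCCC3)[cH:6]2)[CH3:7])=[O:8])c1`. Phenol carbon C4, opposite the hydroxyl group, carries the amide nitrogen N3, which also holds methyl carbon C7 and carbonyl carbon C2. C2 carries O8 and joins the benzene ring at C1. No bond forms or breaks: this is a rotation around the bond from carbon to nitrogen of an N-aryl amide. The axis is C2-N3, with O8 and C1 at one end and C4 and C7 at the other. Which group stands beside O8 at each end of the path? How far does the axis bond stretch on the climb? Does N3 keep its plane or fold? What do the benzene and phenol rings do meanwhile? Both geometries and energies were obtained with OrbMol v2 (a neural network potential). We begin with the amide itself. In the first minimum C7 stands on the side of O8, and in the second minimum C4 does. The torsion O8-C2-N3-C7 goes from about 0° in the first minimum to 68° at the saddle point and to about 155° in the second minimum. At the transition state the torsion angle O8-C2-N3-C4 comes to -67°; it is about -160° in the first minimum and about -5° in the second minimum. At the saddle point C7 and C4 straddle the carbonyl plane and lean toward O8. C2-N3 stands at 1.45 Å at the transition state, against 1.37 Å in the first minimum and 1.38 Å in the second minimum. Now we look at the nitrogen. The angle sum at N3 is 357° in the first minimum, about 340° at the saddle point and 358° in the second minimum. Then we follow the aromatic neighbours. The group joined through C2-C1 turns as well, and a turn about N3-C4 comes with the motion. The tilt about C2-C1, counted from flat, goes from about 40° in the first minimum to about 5° in the transition state and to about 45° in the second minimum. The twist about N3-C4 (zero when flat) is about 70° in the first minimum, about 5° at the saddle and about 25° in the second minimum. What does the whole motion cost, in each direction? The scale is gas-phase electronic energy, from the starting minimum, where nothing else is named. The turn costs a barrier of 13.9 kcal/mol in electronic energy. The path was followed from one starting conformer. Adding vibrations and entropy gives a free energy barrier of 14.3 kcal/mol at 298 K and one atmosphere (low modes treated after Grimme). OrbMol v2 was fitted to ωB97M-V/def2-TZVPD. The second basin sits behind a barrier of 9.2 kcal/mol in electronic energy for the way back. The end lies 4.7 kcal/mol above the start in electronic energy. In free energy at 298 K the end lies at 5.0 kcal/mol against the start. Just one of the two ways over the top was calculated.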